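I start from the drawing: `CO[B:4](OC)[CH2:7][C:1](C1CCCC1)=[O:8]>>CO[B:4](OC)[O:8][C:1](C1CCCC1)=[CH2:7]`. The forecaster pictured boron moving from C7 to O8 across the acyl group, with the pi bond shifting from C1-O8 to C1-C7.

The step drawn here, read from left to right, is a 1,3-shift of boron from carbon to oxygen in an alpha-boryl ketone.

I read the atoms one at a time and commit to each. B4 carries two methoxy groups and C7. C7 is a methylene carbon joined to C1. C1 carries the cyclopentyl ring and the double bond to O8. On the right side, B4 carries O8 and the same two methoxy groups. C1 is now doubly bonded to C7. So B4-O8 forms and B4-C7 breaks. C7-C1 rises to a double bond. C1-O8 drops to a single bond.

I go on with what the forecaster reasoned about the barrier. The forecaster reasoned that O8 would donate a lone pair into the empty p orbital on B4 as B4-C7 stretched. The forecaster judged that the groups on boron would matter most. The forecaster reasoned that the two methoxy groups would feed lone-pair density into that same orbital. It reasoned that B4 would then be only weakly Lewis acidic. It expected the coordination of O8 to be less favorable for that reason. That should raise the barrier. The forecaster argued that the compact geometry would keep O8 well positioned. That should keep the step accessible. The forecaster expected the cyclopentyl group to act as a plain alkyl substituent. It guessed a single barrier from these considerations.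

Next I follow its thinking on the saddle point. The forecaster reasoned that the stronger boron-oxygen bond would make the step exergonic. It thought that this would push the transition state toward the reactant side. It also reasoned that a concerted shift would need both partial bonds substantially developed at once. It therefore expected a central transition state. The forecaster expected B4-C7 to be stretched beyond its normal value there. It expected B4-O8 to be still long, above its final single-bond length. It guessed a value for each of the two.

Now I turn to the calculation. What follows is free energy (low modes after Grimme, 1 M) at ωB97M-V/def2-TZVP on geometries from B3LYP-D3(BJ)/def2-SVP in the gas phase wherever nothing else is named, with each barrier counted from the minimum at the reactant end of the path. I take the two ends of the path. The calculation arrives at a reaction energy in free energy (low modes after Grimme, 1 M) between the minima at the two ends of the path at ωB97M-V/def2-TZVP//B3LYP-D3(BJ)/def2-SVP in the gas phase that comes to -10.2 kcal/mol.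

Now the climb itself. On the geometries optimised at B3LYP-D3(BJ)/def2-SVP, the saddle point's and those of the minima on both sides, the barrier in free energy (low modes after Grimme, 1 M) above the minimum at the reactant end of the path in the gas phase comes to 26.3 kcal/mol at B3LYP-D3(BJ)/def2-SVP, 27.0 kcal/mol at B3LYP-D3(BJ)/6-31G(d), 25.0 kcal/mol at M06-2X/6-311+G(d,p), 23.2 kcal/mol at M06-2X/def2-TZVP and 24.0 kcal/mol at ωB97M-V/def2-TZVP. The blind forecast of 22.0 kcal/mol for the barrier in free energy (low modes after Grimme, 1 M) above the minimum at the reactant end of the path at ωB97M-V/def2-TZVP//B3LYP-D3(BJ)/def2-SVP in the gas phase was 2.0 kcal/mol too low, which counts as a hit.

Does a continuum around the molecule move that climb? Going from the gas phase to the SMD (solvation model based on density) continuum model of acetonitrile at B3LYP-D3(BJ)/def2-SVP, in electronic energy, moves the barrier, counted from the reactant at its lowest located minimum, by 0.8 kcal/mol, which counts as about the same. Next, going from the gas phase to the SMD (solvation model based on density) continuum model of toluene at B3LYP-D3(BJ)/def2-SVP, in electronic energy, moves the barrier, counted from the reactant at its lowest located minimum, by 0.1 kcal/mol, which counts as about the same.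

I commit to the geometry now, and I take the breaking bond. The optimised structures have B4-C7 measuring 1.59 Å at the reactant end of the path, and then B4-C7 measuring 1.89 Å at the transition state. The forecast of 1.95 Å for B4-C7 was 0.06 Å too long, which counts as a hit.

I turn to the forming bond. The saddle-point geometry has B4-O8 measuring 1.58 Å. The forecast of 1.75 Å for B4-O8 was 0.17 Å too long. Next comes B4-O8 measuring 1.37 Å at the product end of the path.

Lengths alone leave me one question open, so I need one more measure. By bond order is meant the Wiberg bond order in the IAO basis, by charge the IAO charge, at B3LYP-D3(BJ)/def2-SVP. I check boron. The calculation has B4 with a charge of 0.50 e at the reactant end of the path, and then B4 with a charge of 0.55 e at the transition state. I check the oxygen in the same way, with O8 with a charge of -0.43 e at the reactant end of the path, and then O8 with a charge of -0.41 e at the transition state.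

Now the bonds at the saddle point. The pair that form and break carry a bond order of 0.66 for B4-O8 and a bond order of 0.50 for B4-C7. The carbon backbone and its oxygen carry a bond order of 1.33 for C7-C1 and a bond order of 1.30 for C1-O8.

How far has each drawn bond travelled? B4-O8 has covered 61% of the way to its product bond order. B4-C7 has covered 46% of the way to its product bond order. On average the two forming and breaking bonds stand at 53% of their change in bond order. Along the path the bonds change in one stage. The blind forecast that the transition state would be central holds: the transition state is central.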